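`C[C:3](/[CH:8]=[C:4](/c1cccnc1)[CH:9]=[CH2:7])=[C:6]=O`

Look at the left side of this reaction and you meet a methyl group on C3 and a pyridine ring on C4: `C[C:3](/[CH:8]=[C:4](/c1cccnc1)[CH:9]=[CH2:7])=[C:6]=O>>C[C:3]1=[CH:8][C:4](c2cccnc2)=[CH:9][CH2:7][C:6]1=O`. As drawn, from left to right, this step is a six-electron ring closure of a dienylketene to a cyclohexa-2,4-dienone. What is the molecule on the left? It is an open chain of six carbons, running C6, C3, C8, C4, C9, C7, with one branch each at C3 and C4. At one end, C6 carries the oxygen and is the central carbon of the ketene unit, drawn double to both the oxygen and C3. At the other end, C7 is a methylene carbon with two hydrogens, drawn double to C9. C8 and C9 carry one hydrogen each, and C8-C4 is drawn double as well. And the molecule on the right? It is a ketone with a six-membered carbon ring. Which bond is new there? C6-C7, and it closes that ring. Which bonds are gone? None, as drawn: no bond breaks. C6-C3, C8-C4 and C9-C7 each drop to a single bond, while C3-C8 and C4-C9 each rise to a double bond. In the product, C6 is the ketone carbon, and C7 is a ring methylene between C6 and C9. The energies are electronic, in the gas phase; the geometries come from B3LYP-D3(BJ)/def2-SVP and stay the same at both levels; a reaction energy is the difference between the minima at the two ends of the path. For this step the calculation gives a reaction energy of -32.8 kcal/mol at B3LYP-D3(BJ)/def2-SVP and of -30.0 kcal/mol at B3LYP-D3(BJ)/def2-TZVP; that is a shift of +2.8 kcal/mol. Within the class, over 67 counted steps, the median shift is +2.7 kcal/mol and eight of ten fall between +2.2 kcal/mol and +3.1 kcal/mol; this step, one of those counted, lies inside that span. For a further step of this class, its reaction energy at B3LYP-D3(BJ)/def2-SVP plus 2.7 kcal/mol stands for the one at B3LYP-D3(BJ)/def2-TZVP, allowing 0.5 kcal/mol, that span's farthest reach from its median; the margin is on the shift between the two levels alone, not on how accurate either level is. This step by the rule: -32.8 kcal/mol plus 2.7 kcal/mol comes to -30.1 kcal/mol, where B3LYP-D3(BJ)/def2-TZVP gives -30.0 kcal/mol; the two values lie 0.1 kcal/mol apart, inside the margin.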